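Start from the reactant as drawn, `N/[CH:7]=[C:3](/N)C[C:6](=O)[OH:8]`. C3 and C7 are joined by a double bond, and each of them bears an amino group. C3 also carries a methylene group that leads on to C6, the carbon of a carboxylic acid. C6 holds a carbonyl oxygen and the hydroxyl oxygen O8.

What has to happen to reach `N[C@@H:7]([OH:8])[C@:3]1(N)C[C:6]1=O`? C6-C3 forms, and with the methylene carbon between them a ring of three carbons closes. C6-O8 breaks and C7-O8 forms, so the hydroxyl group moves from the acid carbon to the former alkene carbon. C3-C7 drops to a single bond. The reacting atoms C3, C6, O8 and C7 make up a ring of four atoms at the transition state.

Which of these changes would come at the start? The forecaster reasoned that the two amino groups make the double bond a strong nucleophile, so that C3 should push into the acid carbon as the natural opening event. It expected the hydroxyl group to leave C6 and swing over to C7 only once the new carbon-carbon bond was largely made. The forecaster pictured two stages under a single transition state, with ring closure expected to be followed by the hydroxyl shift.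

How high would the climb be, and where would its top lie? The forecaster thought that closing a three-membered ketone ring and passing a hydroxyl group through a four-membered arrangement should both be costly, and that the nucleophilic alkene would pay back only part of this. It judged the product to be very unstable, and it expected a transition state that looks like the product.

Two conventions are needed for following the path. For the energies, the level is B3LYP-D3(BJ)/def2-SVP in the gas phase and the energies are given in electronic energy, unless something else is named; a barrier is counted from the minimum at the reactant end of the path. For the bonds, the bond orders are of Wiberg's kind, in the IAO basis.

Where do the three bonds stand in the opening part of the stretch? Look at the new carbon-carbon contact beside the two bonds to O8: at 25% of the stretch of the path in which the bonds change the electronic energy at B3LYP-D3(BJ)/def2-SVP in the gas phase is 58.6 kcal/mol above the minimum at the reactant end of the path, with C6-C3 at 1.76 Å (bond order 0.41), C7-O8 at 2.26 Å (0.05), C6-O8 at 1.47 Å (0.85).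

On the sequence, the blind forecast that C6-C3 would change before C7-O8 along the path holds: along the path C7-O8 lags behind C6-C3. For the bond that O8 gives up, along the path C6-O8 lags behind C6-C3.

Where is the top of the path? The calculation gives its place: the transition state lies at 52% of the stretch of the path in which the bonds change. On that position, the blind forecast that the transition state would be late does not hold: judged by how far the bond changes have come, the transition state is central.

How high is that top? The calculation gives a barrier of 75.6 kcal/mol in electronic energy above the minimum at the reactant end of the path at B3LYP-D3(BJ)/def2-SVP in the gas phase. With the energy taken again on the same geometries, it gives a barrier of 75.4 kcal/mol in electronic energy above the minimum at the reactant end of the path at ωB97M-V/def2-TZVP//B3LYP-D3(BJ)/def2-SVP in the gas phase. As to the height, the blind forecast of 55.0 kcal/mol for the barrier in electronic energy above the minimum at the reactant end of the path at B3LYP-D3(BJ)/def2-SVP in the gas phase came out 20.6 kcal/mol too low.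

What does the molecule look like past the top? The thing to watch now is O8 between its old partner C6 and its new partner C7: at 75% of the stretch of the path in which the bonds change the electronic energy at B3LYP-D3(BJ)/def2-SVP in the gas phase is 66.2 kcal/mol above the minimum at the reactant end of the path, with C6-C3 at 1.50 Å (bond order 0.87), C7-O8 at 1.64 Å (0.72), C6-O8 at 1.94 Å (0.25).

Does the path divide into separate parts? On its shape, the blind forecast that the path would run in two stages does not hold: the path runs in one stage.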